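What happens, bond by bond, in this reaction: `COC(=O)CC[C@@:4]1([N:8](C)C)[N:2]=[N:3]1>>COC(=O)CC[C:4][N:8](C)C.[N:2]#[N:3]`?

Start with the bonds. C4-N2 and C4-N3 have to break, and no new bond between separate atoms is drawn. The two ring nitrogens leave as one molecule, `[N:2]#[N:3]`, with N2-N3 drawn double in the ring and triple in the product. The step drawn here, read from left to right, is a loss of dinitrogen from a diazirine to a carbene. The reactant is a three-membered ring. Beside the ring nitrogens, C4 carries N8 with its two methyl groups, and a chain of two methylene groups that ends in the ester group.

That leaves some open questions. Do the two ring bonds stretch alike? How far has each come at the transition state? What do N2-N3 and the bond to N8 look like there?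

The ring in the reactant has C4-N2 measuring 1.49 Å at the reactant end of the path and C4-N3 measuring 1.47 Å. The optimised saddle point has lengths of 1.96 Å for C4-N2 and 1.65 Å for C4-N3 at the transition state. For the next answers, the bond orders are of Wiberg's kind, in the IAO basis and the charges are IAO charges, at B3LYP-D3(BJ)/def2-SVP. C4-N2 has made 41% of its change in bond order at the transition state, and C4-N3 has made 20% of its change in bond order. Putting these two bonds side by side, C4-N2 is further along than C4-N3 at the transition state.

The two nitrogens show N2-N3 with a bond order of 2.23 at the transition state, and the bond from the ring carbon to the amine nitrogen shows C4-N8 with a bond order of 1.33.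

Where does this point lie between reactant and product? The transition state is early, and the path runs in one stage.

How high is the climb to it? For the energies, barriers are counted from the minimum at the reactant end of the path; unless something else is named they are given in electronic energy, in the gas phase, at ωB97M-V/def2-TZVP//B3LYP-D3(BJ)/def2-SVP. The calculation gives a barrier in electronic energy above the minimum at the reactant end of the path at ωB97M-V/def2-TZVP//B3LYP-D3(BJ)/def2-SVP in the gas phase that comes to 19.4 kcal/mol.

And where does the step finish? It closes with a reaction energy in electronic energy between the minima at the two ends of the path at ωB97M-V/def2-TZVP//B3LYP-D3(BJ)/def2-SVP in the gas phase that comes to -23.7 kcal/mol.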